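The bonds to be made and broken in `COc1ccc(-c2ccc[n:1]c2)cc1.[CH2:7]1[O:3][O:9]1>>COc1ccc(-c2ccc[n+:1]([O-:3])c2)cc1.[CH2:7]=[O:9]` carry the labels N1-O3, O3-O9 and O3-C7. As drawn, from left to right, this step is an oxidation of a pyridine at nitrogen to its N-oxide by a dioxirane. The substrate, `COc1ccc(-c2ccc[n:1]c2)cc1`, is built from two six-membered rings joined by a single carbon-carbon bond. One ring is the pyridine, whose one heteroatom is N1; N1 has two ring carbons as neighbours and carries no substituent. The other ring is a benzene ring with a methoxy group on the carbon opposite the link between the rings. That link stands on a pyridine carbon separated from N1 by one ring carbon. The dioxirane, `[CH2:7]1[O:3][O:9]1`, is a three-membered ring of C7, O3 and O9: C7 is a methylene carbon bonded to both oxygens, and O3 and O9 are bonded to each other. The step moves O3 out of this ring and onto N1. N1-O3 forms, and it is the one new bond between the two molecules. O3-O9 breaks and O3-C7 breaks, which opens the three-membered ring and leaves C7 and O9 joined. In `COc1ccc(-c2ccc[n+:1]([O-:3])c2)cc1`, N1 bears O3 as a terminal oxygen, with a formal positive charge on N1 and a formal negative charge on O3. The remaining atoms form `[CH2:7]=[O:9]`, where C7-O9 rises to a double bond and O9 is a terminal oxygen.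

Electronic energies in the gas phase, barriers from the separated molecules; both levels on geometries from B3LYP-D3(BJ)/def2-SVP. This step's barrier is 23.1 kcal/mol at M06-2X/def2-TZVP and 19.7 kcal/mol at ωB97M-V/def2-TZVP: it moves by -3.4 kcal/mol. The class's own record, 33 steps computed alike: a median move of -3.4 kcal/mol, eight of ten from -3.6 kcal/mol to -3.2 kcal/mol: this step lies inside that span. The ωB97M-V/def2-TZVP barrier of a next step computed alike is estimated from its M06-2X/def2-TZVP barrier by adding the class's median, and 0.2 kcal/mol is the allowance: eight of ten or more of the counted steps lay inside. Left as it stands, this step's 23.1 kcal/mol at M06-2X/def2-TZVP lies 3.4 kcal/mol from its barrier at ωB97M-V/def2-TZVP; the median puts the sum at 19.7 kcal/mol, a distance of 0.0 kcal/mol: within the allowance. The 33 steps counted include this step.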